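`FC(F)[C@H:2]1[CH:6]=[CH:1][CH2:4]1`

The bond to break in this step is C2-C4, and it is there to read in the drawn reaction: `FC(F)[C@H:2]1[CH:6]=[CH:1][CH2:4]1>>FC(F)/[CH:2]=[CH:6]\[CH:1]=[CH2:4]`. As drawn, from left to right, this step is an electrocyclic ring opening of a cyclobutene.

Begin with the starting material, `FC(F)[C@H:2]1[CH:6]=[CH:1][CH2:4]1`, and check what stands where. It has a four-membered ring of four carbons: C2, C6, C1 and C4. Inside the ring, C2 is joined to C6 and to C4. Outside the ring, C2 carries one hydrogen and a difluoromethyl group, and it is the one stereocentre drawn in the molecule. C6 and C1 share the ring's double bond, and each of them carries one hydrogen. C4 is the ring's methylene, with two hydrogens, and its two ring bonds go to C1 and C2. The difluoromethyl group is the only substituent on the ring. Its own carbon holds two fluorine atoms and one hydrogen, and none of its bonds changes.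

The bond that goes is the ring bond between the substituted carbon and the methylene. C2-C4 breaks, and the ring opens. C6-C1 drops to a single bond. C2-C6 and C1-C4 each rise to a double bond. The product, `FC(F)/[CH:2]=[CH:6]\[CH:1]=[CH2:4]`, is an open chain of four carbons with those two double bonds. C2 now bears one hydrogen and the difluoromethyl group and is no stereocentre as drawn, and C4 is a terminal methylene. The double bond at C2 is drawn cis, with the difluoromethyl group and C1 on the same side.

In this class one molecule passes through the saddle point; level, geometries and harmonic frequencies: B3LYP-D3(BJ)/def2-SVP; an ideal gas, 298.15 K, 1 atm; barriers count from the reactant at its lowest located minimum. Added here are the changes in zero-point energy and thermal enthalpy and the entropy term, which is minus the temperature times the change in entropy. A correction of -1.5 kcal/mol leads from 35.9 kcal/mol in electronic energy to 34.4 kcal/mol in free energy. 208 reactions of the class are counted: their median correction is -1.8 kcal/mol, and four of five run from -2.5 kcal/mol to -1.3 kcal/mol; here it lies inside that range. Among these reactions a correction of -1.8 kcal/mol brought the electronic barrier to the one in free energy, within a margin of 0.7 kcal/mol, in at least four cases in five. What the median correction gives here, 34.1 kcal/mol, misses the computed 34.4 kcal/mol by 0.3 kcal/mol: inside the margin.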